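`COC[C:2](=[CH2:5])[CH2:7][O:6][C:1](SC)=[S:9]>>COC[C:2]([CH2:5][S:9][C:1](SC)=[O:6])=[CH2:7]`

`CS[C:1]([O:6][CH2:7][C:2](c1ccco1)=[CH2:5])=[S:9]>>CS[C:1](=[O:6])[S:9][CH2:5][C:2](c1ccco1)=[CH2:7]`

One class holds both reactions shown: taken from left to right as drawn, either one is a [3,3] rearrangement of an O-allylic thiono compound to the S-allylic thiolo compound, drawn as one step.

The methoxymethyl member and the 2-furyl member share one stretch of atoms, running C5, C2, C7, O6, C1, S9, and each atom carries the same label in both. On the left-hand side of each, C1 holds a double bond to the sulfur S9, a single bond to the oxygen O6 and a methylthio group. O6 is joined to the methylene carbon C7, C7 is joined to C2, and C2 has a double bond to the terminal methylene carbon C5. On the right-hand side, S9-C5 forms as a new bond and O6-C7 is lost. C1-O6 rises to a double bond and S9-C1 drops to a single bond. C7-C2 rises to a double bond, making C7 the terminal methylene carbon, and C2-C5 drops to a single bond, making C5 the link between C2 and S9. One group is changed from member to member: the methoxymethyl member has a methoxymethyl group on C2, and the 2-furyl member has a 2-furyl ring there. On both sides of both reactions this group sits directly on C2, an atom whose bonds change.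

Lower means further towards the negative; at 1.0 kcal/mol or less apart, two reaction energies are too close to call; the four numbers rest on the structures optimised in the gas phase; either member's reaction energy is a difference between the reactant and the product, each at its lowest located minimum: right-hand side less left-hand side; the reaction energies compared are electronic ones, from the single level B3LYP-D3(BJ)/def2-SVP. In the gas phase the reaction energy of the methoxymethyl member is -12.9 kcal/mol and that of the 2-furyl member -15.1 kcal/mol; the two differ by 2.2 kcal/mol, with the 2-furyl member the lower. For the reaction energy in a conductor-like polarizable continuum model of toluene the calculation returns -12.7 kcal/mol for the methoxymethyl member and -15.1 kcal/mol for the 2-furyl member; the two differ by 2.4 kcal/mol, with the 2-furyl member the lower. The 2-furyl member's reaction energy less the methoxymethyl member's equals the energy of an exchange on paper, in which the 2-furyl member's reaction runs forwards and the methoxymethyl member's backwards. On going from the gas phase to the conductor-like model of toluene the reaction energy of the methoxymethyl member shifts by +0.2 kcal/mol, the one of the 2-furyl member by 0.0 kcal/mol: the difference goes from -2.2 kcal/mol to -2.4 kcal/mol, a change of 0.2 kcal/mol. In this class, where 143 pairs of 121 reactions are counted, the median sizes are 0.2 kcal/mol for the shift of a reaction energy and 0.2 kcal/mol for the change of a difference; in eight pairs out of ten the change stays at 0.3 kcal/mol or less; a lower member is named in the gas phase in 64 pairs; in the conductor-like model of toluene that member stays lower in 57, gives way in none, and the call is too close in 7; this pair is part of that count. If the pair is a new one of this class, no correction is applied: the difference in the gas phase is taken over in the conductor-like model of toluene, and eight times out of ten that misses by 0.3 kcal/mol or less; the ranking is kept in 57 of 64 ranked pairs; for a single reaction energy the median shift, 0.2 kcal/mol, is not above the 0.2 kcal/mol by which a difference changes; the 0.3 kcal/mol reflects how the differences scatter, not how accurate the continuum model is. This pair's own difference changes by 0.2 kcal/mol between the two settings, within the rule's 0.3 kcal/mol; the ranking is the same both times: the 2-furyl member lies lower in the gas phase and in the conductor-like model of toluene.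

How often such an estimate holds was counted on some computed cases of the class; for further cases it may hold less often.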